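A: Both paths start from `C1=NC[C@@H]1Cc1ccccc1`, a four-membered ring of three carbons and one nitrogen, with a benzyl group on one of the ring carbons. With labels it reads `c1ccc(C[C@@H:3]2[CH:4]=[N:6][CH2:2]2)cc1`. Going round the ring we meet C3, C4, N6 and C2, and the benzyl group is bonded to C3.

B: What has to change in that ring?

A: One ring bond goes: C3-C2 breaks. C3-C4 rises to a double bond, N6-C2 rises to a double bond, and C4-N6 drops to a single bond. The ring ends up as an open chain with a methylene end.

B: Both paths share that list of bonds. Where is the fork, then?

A: In the new alkene. One path is `c1ccc(C[C@@H:3]2[CH:4]=[N:6][CH2:2]2)cc1>>c1ccc(C/[CH:3]=[CH:4]/[N:6]=[CH2:2])cc1`, the E-alkene path, which ends in `C=N/C=C/Cc1ccccc1`. The other is `c1ccc(C[C@@H:3]2[CH:4]=[N:6][CH2:2]2)cc1>>c1ccc(C/[CH:3]=[CH:4]\[N:6]=[CH2:2])cc1`, the Z-alkene path, which ends in `[CH2:2]=[N:6]/[CH:4]=[CH:3]\Cc1ccccc1`. Across C3-C4 the benzyl group and N6 stand trans in the E-alkene and cis in the Z-alkene. C3 is a stereocentre in the ring and an alkene carbon in both products.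

B: Then the questions are these. How long is C3-C2 at each transition state? How high is each barrier? Where does each transition state stand along its path? Do the two reaction energies part?

A: Start with the breaking bond. The optimised structure on the E-alkene path has C3-C2 measuring 2.12 Å at the E-alkene transition state, and the saddle point on the Z-alkene path has C3-C2 measuring 2.15 Å at the Z-alkene transition state.

B: Now the heights. What do the two paths come to?

A: Some ground for the energies: what follows is electronic energy at ωB97M-V/def2-TZVP on geometries from B3LYP-D3(BJ)/def2-SVP in the gas phase wherever nothing else is named, with each barrier counted from the reactant at its lowest located minimum. In the calculation, going from the E-alkene path to the Z-alkene path raises the barrier in electronic energy above the reactant at its lowest located minimum at ωB97M-V/def2-TZVP//B3LYP-D3(BJ)/def2-SVP in the gas phase by 5.2 kcal/mol, from 36.5 kcal/mol to 41.7 kcal/mol.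

B: And the verdict between the two?

A: The E-alkene path is favoured over the Z-alkene path, of the paths computed.

B: Where do the two saddle points stand between reactant and product?

A: Two terms for what comes next: the charges are IAO charges and the bond orders are of Wiberg's kind, in the IAO basis, at B3LYP-D3(BJ)/def2-SVP. As for the position, the transition state is central in both paths.

B: The atoms of the breaking bond, C3 and C2, bear charge at those points. How do the paths compare there?

A: The two paths are about the same in the charge on C3 and the charge on C2, all at the transition state.

B: Both paths end in an open chain with two double bonds, and the products part only at the alkene. How do the two reaction energies compare?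

A: The reaction energy in electronic energy between the separate, relaxed molecules of the two sides at ωB97M-V/def2-TZVP//B3LYP-D3(BJ)/def2-SVP in the gas phase on the E-alkene path, -4.6 kcal/mol, and that on the Z-alkene path, -4.7 kcal/mol, are about the same.

B: One last probe: how do the two barriers stand on the functional used for the geometries?

A: The barrier in electronic energy above the reactant at its lowest located minimum at B3LYP-D3(BJ)/def2-SVP in the gas phase on the Z-alkene path, 38.4 kcal/mol, is higher than that on the E-alkene path, 33.3 kcal/mol.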